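Which bonds have to be made and broken in the reaction `O=[S:8]1(=O)[CH2:2][CH:3]=[CH:6][C:5](c2cccc(Cl)c2)=[CH:4][CH2:10]1>>O=[S:8]=O.Clc1cccc(/[C:5](=[CH:6]/[CH:3]=[CH2:2])[CH:4]=[CH2:10])c1`, and what stands on each side of it?

C2-S8 has to be broken and C10-S8 has to be broken. Nothing has to be made between atoms that were apart. Both broken bonds run to S8, the one atom they share.

The step drawn here, read from left to right, is a cheletropic loss of sulfur dioxide from a 2,7-dihydrothiepine 1,1-dioxide to a hexa-1,3,5-triene whose middle double bond is cis along the chain.

The reactant, `O=[S:8]1(=O)[CH2:2][CH:3]=[CH:6][C:5](c2cccc(Cl)c2)=[CH:4][CH2:10]1`, is a neutral seven-membered ring of one sulfur and six carbons. S8 is the sulfonyl sulfur of this ring, and its two ring neighbours, C2 and C10, are methylene carbons with two hydrogens each. Between those two carbons lie the ring's two double bonds, C3-C6 and C5-C4, joined by the single bond C6-C5. C5 carries a chlorophenyl group, with the chlorine meta to the bond from the benzene ring to C5.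

The product side holds two neutral molecules. One is `O=[S:8]=O`, made up of S8 and its two oxygens. The other is the open-chain triene `[CH2:2]=[CH:3]/[CH:6]=[C:5](\[CH:4]=[CH2:10])c1cccc(Cl)c1`, a chain of six carbons. In that chain C2-C3 rises to a double bond, C6-C5 rises to a double bond and C4-C10 rises to a double bond. C3-C6 drops to a single bond and C5-C4 drops to a single bond. Each of C2 and C10 ends as a terminal methylene carbon.

For both reaction energies the reactant side's energy is taken off the product side's: a difference between the separate, relaxed molecules of the two sides; a single level serves throughout, B3LYP-D3(BJ)/def2-SVP in the gas phase, for geometries and harmonic frequencies too; throughout this class one molecule becomes two; free energies are for ideal gases at 298.15 K, each species at 1 atm. This step has an electronic reaction energy of 13.6 kcal/mol; in free energy it stands at -4.3 kcal/mol: a correction of -17.9 kcal/mol. By itself the entropy term is -15.0 kcal/mol: each of the two products has translation and rotation of its own, where the one reactant had a single share; the remaining -2.9 kcal/mol of the correction comes from zero-point energy and thermal enthalpy. Over all 8,144 computed steps in which one molecule becomes two, whatever their class, none larger than 24 non-hydrogen atoms, the middle one of the corrections is -15.1 kcal/mol; four in five stay between -17.1 kcal/mol and -13.3 kcal/mol; without a class to go by, the estimate is the electronic reaction energy less 15.1 kcal/mol, give or take 2.0 kcal/mol. That margin comes from the steps counted, most of which lose a small molecule, and does not hold for every class: many steps that split a molecule take off about 18 kcal/mol. Within the class, over 137 counted steps, the correction has its median at -18.0 kcal/mol; -18.7 kcal/mol to -17.6 kcal/mol holds four of five; this step lies inside that range. The finer rule puts the reaction energy in free energy of a further step of the class at its electronic reaction energy less 18.0 kcal/mol, margin 0.7 kcal/mol, as far as that range reaches from the median; such a margin covers the correction alone and says nothing of how accurate either reaction energy is. Here the rule by the count of molecules yields -1.5 kcal/mol and the calculation -4.3 kcal/mol: a gap of 2.8 kcal/mol, outside that rule's margin of 2.0 kcal/mol. By the class's rule the estimate is 13.6 kcal/mol less 18.0 kcal/mol, or -4.4 kcal/mol: a gap of 0.1 kcal/mol to the computed -4.3 kcal/mol, inside that rule's margin of 0.7 kcal/mol; on this step the class's rule is the closer of the two. B3LYP-D3(BJ)/def2-SVP puts this step's electronic reaction energy too low: on the same geometries ωB97M-V/def2-TZVP gives +21.5 kcal/mol. In free energy that makes +3.6 kcal/mol, which is uphill, not downhill.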